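Start with the drawing: `O=[C:9]1[CH2:2]/[C:6](=C/OC(F)(F)F)[O:4]1>>O=[C:9]=[O:4].FC(F)(F)OC=[C:6]=[CH2:2]`. The reactant `O=[C:9]1[CH2:2]/[C:6](=C/OC(F)(F)F)[O:4]1` is a four-membered ring. C9 carries the carbonyl oxygen, C2 is a methylene, and O4 links C9 to C6. C6 carries an exocyclic double bond, and the far carbon of that bond bears the trifluoromethoxy group. What has to change? C2-C9 breaks and O4-C6 breaks. C9-O4 rises to a double bond, and C2-C6 gains double-bond character. As drawn, from left to right, this step is a loss of carbon dioxide from a 4-alkylidene beta-lactone to an allene.

What should that cost? The forecaster reasoned that breaking two bonds while two new double bonds build would cost energy before any gain arrives. The forecaster pictured positive charge developing at C6, and it expected the adjacent vinyl ether to stabilise that charge, probably mistakenly, since the orbital that would empty at C6 lies at right angles to the vinyl ether's π system. It expected the trifluoromethoxy group to temper that supposed help somewhat. The forecaster concluded that the barrier should lie somewhat below that of an unsubstituted saturated four-membered lactone. And the balance between the two sides? The forecaster expected opening the ring and forming carbon dioxide to pay for the step. It expected the allene to eat part of that gain. The forecaster concluded that the step should run clearly downhill.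

Any answer needs a scale. Energies are given in electronic energy at ωB97M-V/def2-TZVP//B3LYP-D3(BJ)/def2-SVP in the gas phase, unless something else is named, and a barrier is counted from the reactant at its lowest located minimum. How high, then, is the saddle point? The calculation places it at a barrier in electronic energy above the reactant at its lowest located minimum at ωB97M-V/def2-TZVP//B3LYP-D3(BJ)/def2-SVP in the gas phase that comes to 58.8 kcal/mol. The blind forecast of 38.0 kcal/mol for the barrier in electronic energy above the reactant at its lowest located minimum at ωB97M-V/def2-TZVP//B3LYP-D3(BJ)/def2-SVP in the gas phase was 20.8 kcal/mol too low.

Is bare electronic energy the right measure? With zero-point energy the answer is a barrier in electronic energy with zero-point energy above the reactant at its lowest located minimum at ωB97M-V/def2-TZVP//B3LYP-D3(BJ)/def2-SVP in the gas phase that comes to 55.5 kcal/mol. Enthalpy brings a barrier in enthalpy above the reactant at its lowest located minimum at ωB97M-V/def2-TZVP//B3LYP-D3(BJ)/def2-SVP in the gas phase that comes to 56.0 kcal/mol. Free energy then gives a barrier in free energy (harmonic, 1 atm) above the reactant at its lowest located minimum at ωB97M-V/def2-TZVP//B3LYP-D3(BJ)/def2-SVP in the gas phase that comes to 55.0 kcal/mol. What rests on the low modes? Their treatment yields a barrier in free energy (low modes after Grimme, 1 atm) above the reactant at its lowest located minimum at ωB97M-V/def2-TZVP//B3LYP-D3(BJ)/def2-SVP in the gas phase that comes to 55.2 kcal/mol.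

A standard state says what pressure or concentration a free energy refers each species to, and for dissolved species that is a fixed molar concentration. What does that reference do here? The harmonic treatment returns a barrier in free energy (harmonic, 1 M) above the reactant at its lowest located minimum at ωB97M-V/def2-TZVP//B3LYP-D3(BJ)/def2-SVP in the gas phase that comes to 55.0 kcal/mol. The low-mode treatment returns a barrier in free energy (low modes after Grimme, 1 M) above the reactant at its lowest located minimum at ωB97M-V/def2-TZVP//B3LYP-D3(BJ)/def2-SVP in the gas phase that comes to 55.2 kcal/mol.

From where is the count made? The minimum at the reactant end of the path is a starting point of its own, and from it the calculation reports a barrier in electronic energy above the minimum at the reactant end of the path at ωB97M-V/def2-TZVP//B3LYP-D3(BJ)/def2-SVP in the gas phase that comes to 56.6 kcal/mol.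

Where does the step lead? The path ends with a reaction energy of -4.5 kcal/mol in electronic energy between the minima at the two ends of the path at ωB97M-V/def2-TZVP//B3LYP-D3(BJ)/def2-SVP in the gas phase. The geometry method shows a reaction energy of -6.2 kcal/mol in electronic energy between the minima at the two ends of the path at B3LYP-D3(BJ)/def2-SVP in the gas phase. The separated molecules give a reaction energy of 0.4 kcal/mol in electronic energy between the separate, relaxed molecules of the two sides at ωB97M-V/def2-TZVP//B3LYP-D3(BJ)/def2-SVP in the gas phase. The blind forecast of -22.0 kcal/mol for the reaction energy in electronic energy between the separate, relaxed molecules of the two sides at ωB97M-V/def2-TZVP//B3LYP-D3(BJ)/def2-SVP in the gas phase was 22.4 kcal/mol too low.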